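As drawn in `CN1[N:8]=[CH:1]1.C[CH2:5][OH:2]>>C[CH:5]=[O:2].CN1[NH:8][CH2:1]1`, ethanol carries a methyl group, the hydrogen H2 on O2 and the hydrogen H5 on C5, while its partner is a three-membered ring of one carbon and two nitrogens, in which C1 and N8 share a double bond and the third ring atom is a nitrogen bearing a methyl group. The class of this step gathers steps that start from two molecules, drawn from a public data set and recomputed alike, in each of which, as here, a carbon-hydrogen bond forms, a hydrogen-nitrogen bond forms, a carbon-hydrogen bond breaks, a hydrogen-oxygen bond breaks, a carbon-oxygen single bond becomes a double bond and a carbon-nitrogen double bond becomes a single bond. In the steps of one class the same bonds change and the same ones share an atom; the members have at most 8 non-hydrogen atoms. C5 is the methylene carbon of ethanol: besides H5 it bears a second hydrogen, the methyl group and O2. C1 bears one hydrogen and N8 bears none, and both are bonded to the methyl-bearing nitrogen. Two hydrogens pass from ethanol to the ring. H5 passes from C5 to C1: C5-H5 breaks and H5-C1 forms. H2 passes from O2 to N8: O2-H2 breaks and H2-N8 forms. C5-O2 rises to a double bond, and C1-N8 drops to a single bond. At the saddle point the reacting atoms C5, H5, C1, N8, H2 and O2 form a ring of six atoms. The products are acetaldehyde, `C[CH:5]=[O:2]`, in which C5 now bears one hydrogen and the methyl group, and the saturated ring `CN1[CH2:1][NH:8]1`, in which C1 now bears two hydrogens and N8 one. Counted from the separated molecules: electronic energies, gas phase, geometries from B3LYP-D3(BJ)/def2-SVP throughout. This step's barrier reads 16.9 kcal/mol at B3LYP-D3(BJ)/def2-SVP and 27.0 kcal/mol at ωB97M-V/def2-TZVP, a move by +10.1 kcal/mol. Among the 31 steps of its class computed alike the median move is +10.7 kcal/mol; between +9.0 kcal/mol and +11.2 kcal/mol lie eight of ten: this step lies inside that span. For a next step computed alike expect the barrier at ωB97M-V/def2-TZVP within 1.7 kcal/mol of its barrier at B3LYP-D3(BJ)/def2-SVP plus the class's median: it held in eight of ten or more of these steps. 10.1 kcal/mol is this step's miss with nothing added, 0.6 kcal/mol its miss with the median added (16.9 kcal/mol gives 27.6 kcal/mol, against 27.0 kcal/mol at ωB97M-V/def2-TZVP); the second is within the allowance. The 31 steps counted include this step.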